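`CC[S@@:9](=O)c1ccccc1F.C[C:3](=[O:7])[O:6][OH:8]`

Which of the bonds S9-O8, H8-O7, O8-H8 and O8-O6 are made, and which are broken, in `CC[S@@:9](=O)c1ccccc1F.C[C:3](=[O:7])[O:6][OH:8]>>CC[S@@:9](=O)(c1ccccc1F)=[O:8].C[C:3]([OH:7])=[O:6]`?

The step drawn here, read from left to right, is an oxidation of a sulfoxide to a sulfone by a peracid. The barrier is computed for the neutral sulfoxide and the neutral peracid in the gas phase, so it gives no rate, and this step alone does not show how a sulfoxide compares with its sulfide.

What stands at the reacting atoms of each molecule? The sulfoxide has its sulfur, S9, bonded to an ethyl group, to one oxygen by a drawn double bond, and to a benzene ring. Fluorine sits on the ring carbon next to the one that bears S9. In the peracid, C3 bears a methyl group, a doubly bonded O7 and a singly bonded O6. O6 is joined to O8, and O8 carries H8.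

Which bonds are made and which are broken? S9-O8 forms and O8-O6 breaks, which passes O8 from the peracid to the sulfur. O8-H8 breaks as well and H8-O7 forms, which places the hydrogen on the carbonyl oxygen of the peracid.

What happens to the two carbon-oxygen bonds at C3? C3-O7 drops to a single bond, and O6-C3 rises to a double bond.

What is new in the products? In the sulfone, S9 bears O8 as a second doubly bonded oxygen. In the carboxylic acid, C3 has O6 as its carbonyl oxygen and O7 as its hydroxyl oxygen, with the former H8 on O7.

Counted from the separated molecules: electronic energies, gas phase, geometries from B3LYP-D3(BJ)/def2-SVP throughout.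

Between B3LYP-D3(BJ)/def2-SVP and B3LYP-D3(BJ)/def2-TZVP this step's barrier moves by +1.0 kcal/mol: from 9.1 kcal/mol to 10.1 kcal/mol. The 44 steps of its class computed alike show +1.0 kcal/mol in the median for that change, eight of ten between +0.3 kcal/mol and +1.9 kcal/mol: this step lies inside that span. Take the barrier at B3LYP-D3(BJ)/def2-SVP of a next step computed alike and add the median of its class; the barrier at B3LYP-D3(BJ)/def2-TZVP should lie within 0.9 kcal/mol of that: eight of ten or more of the counted steps lay inside. This step's own barriers, 9.1 kcal/mol at B3LYP-D3(BJ)/def2-SVP and 10.1 kcal/mol at B3LYP-D3(BJ)/def2-TZVP, differ by 1.0 kcal/mol; adding the median gives 10.1 kcal/mol and leaves 0.0 kcal/mol: within the allowance. This step is itself among the 44 steps counted.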